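`C[C:4](=[CH:1]/O)/[C:2](O)=[CH:5]\N`

Two carbon-carbon bonds have to be made in this step, C2-C1 and C4-C5, and the drawn structures show nothing that breaks. The starting material `C[C:4](=[CH:1]/O)/[C:2](O)=[CH:5]\N` is an open chain. C4 carries a methyl group and is joined by a double bond to C1, which bears a hydroxyl group. C2 carries a hydroxyl group of its own and is joined by a double bond to C5, which bears the amino group. C4 and C2 are linked by a single bond that stays in place throughout. When C2-C1 forms and C4-C5 forms, C4-C1 drops to a single bond and C2-C5 drops to a single bond. The product `C[C:4]12[CH:1](O)[C:2]1(O)[CH:5]2N` then holds C1, C2, C4 and C5 in two three-membered rings that share the bond between C4 and C2.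

At the saddle point the reacting atoms form a ring of four atoms. The saddle point and the minima on both sides of it were optimised at B3LYP-D3(BJ)/def2-SVP in the gas phase; the other two levels enter as single points on those structures.

What remains open is a matter of size. How high is the barrier to such a closure? By how much does the number differ when the same structures are evaluated at another level? Is the shift alike for the two other levels?

A convention is needed at this point: barriers are counted from the minimum at the reactant end of the path; unless something else is named they are given in electronic energy, in the gas phase, at B3LYP-D3(BJ)/def2-SVP.

The shifts come before the barriers. For the one level, set against B3LYP-D3(BJ)/def2-SVP, M06-2X/def2-TZVP//B3LYP-D3(BJ)/def2-SVP lowers the barrier, counted from the minimum at the reactant end of the path, by 4.1 kcal/mol, both in electronic energy in the gas phase. For the other, set against B3LYP-D3(BJ)/def2-SVP, ωB97M-V/def2-TZVP//B3LYP-D3(BJ)/def2-SVP lowers the barrier, counted from the minimum at the reactant end of the path, by 5.0 kcal/mol, both in electronic energy in the gas phase.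

With the shifts stated, the absolute values can be set side by side in the same order of levels. For this ring closure, the barrier in electronic energy above the minimum at the reactant end of the path in the gas phase, always with the saddle point and the minima on both sides as optimised at B3LYP-D3(BJ)/def2-SVP, comes to 72.5 kcal/mol at B3LYP-D3(BJ)/def2-SVP, 68.4 kcal/mol at M06-2X/def2-TZVP and 67.5 kcal/mol at ωB97M-V/def2-TZVP.

The energy of the bicyclic product relative to the open chain is a separate matter. The optimisation level yields a 41.8 kcal/mol reaction energy in electronic energy between the minima at the two ends of the path at B3LYP-D3(BJ)/def2-SVP in the gas phase. The next level in the series returns a 32.8 kcal/mol reaction energy in electronic energy between the minima at the two ends of the path at M06-2X/def2-TZVP//B3LYP-D3(BJ)/def2-SVP in the gas phase. The remaining level assigns the step a 34.3 kcal/mol reaction energy in electronic energy between the minima at the two ends of the path at ωB97M-V/def2-TZVP//B3LYP-D3(BJ)/def2-SVP in the gas phase.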